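Which bonds have to be made and which broken in `C=CC[N+:6](=[CH2:8])[O-:2].[CH2:3]=[CH2:1]>>C=CC[N:6]1[CH2:8][CH2:3][CH2:1][O:2]1`?

The step drawn here, read from left to right, is a 1,3-dipolar cycloaddition of a nitrone to an alkene.

Two new bonds are needed, C8-C3 and O2-C1. C8-N6 drops to a single bond, and C3-C1 drops to a single bond. No bond breaks outright.

What are the molecules on each side? On the left stand the nitrone `C=CC[N+:6](=[CH2:8])[O-:2]` and ethene, `[CH2:3]=[CH2:1]`. On the right stands one molecule, `C=CC[N:6]1[CH2:8][CH2:3][CH2:1][O:2]1`.

What sits at the reacting atoms? In the nitrone, N6 carries an allyl group and a formal positive charge, O2 carries a formal negative charge, and C8 is a methylene end. C3 and C1 are the two methylene carbons of ethene, and neither bears a substituent.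

What does the product look like at those atoms? N6 and O2 have lost their formal charges, and N6, C8, C3, C1 and O2 make up a ring of five atoms.

Throughout this class two molecules become one; the geometries, the harmonic frequencies and the energies all come from one level, B3LYP-D3(BJ)/def2-SVP in the gas phase; both reaction energies are taken between the separate, relaxed molecules of the two sides, the reactant side's energy being taken off the product side's; each species counts as an ideal gas at 1 atm, 298.15 K.

A correction of +16.5 kcal/mol leads from this step's reaction energy of -32.5 kcal/mol in electronic energy to -16.0 kcal/mol in free energy.

+12.9 kcal/mol is the entropy term by itself: two freely moving molecules have become one, which trades translation and rotation for vibration; beside the entropy term stands +3.6 kcal/mol of zero-point energy and thermal enthalpy.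

Leaving the class aside and counting all 22,021 computed steps in which two molecules become one, none larger than 28 non-hydrogen atoms, the median correction is +18.1 kcal/mol, four in five from +16.1 kcal/mol to +19.7 kcal/mol; a step of an unknown class can go by this: add 18.1 kcal/mol to its electronic reaction energy, give or take 2.0 kcal/mol. That margin comes from the classes counted, most of them cycloadditions, and does not hold for every class: many steps that join two molecules add only about 15 kcal/mol.

Counting this class alone, 493 steps give a median correction of +17.5 kcal/mol, four in five between +16.6 kcal/mol and +18.5 kcal/mol; this step lies under that range.

On a further step of the class the estimate of the reaction energy in free energy is its electronic reaction energy plus 17.5 kcal/mol, give or take 1.0 kcal/mol (how far that range reaches from its median); the margins told here describe the correction's spread, not the reaction energy's accuracy.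

For this step the count of molecules alone leads to -14.4 kcal/mol, the calculation to -16.0 kcal/mol: a gap of 1.6 kcal/mol, inside the count's margin of 2.0 kcal/mol.

The class's rule, worked likewise: -32.5 kcal/mol plus 17.5 kcal/mol gives -15.0 kcal/mol, 1.0 kcal/mol from the computed -16.0 kcal/mol, inside the class's margin of 1.0 kcal/mol; of the two the class's rule lands nearer; since the class's margin is the longer side of the class's range, a step beyond the end nearer the median can still lie inside that margin.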